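`[cH:5]1[cH:11][cH:3][n:6][n:10][cH:4]1.CC[C:2](C(=O)OC)=[CH2:1]>>CC[C@@:2]1(C(=O)OC)[C@@H:4]2[CH:5]=[CH:11][C@@H:3]([N:6]=[N:10]2)[CH2:1]1`

`[cH:5]1[cH:11][cH:3][n:6][n:10][cH:4]1.COC[C:2](C(=O)OC)=[CH2:1]>>COC[C@:2]1(C(=O)OC)[C@H:4]2[CH:5]=[CH:11][C@H:3]([N:6]=[N:10]2)[CH2:1]1`

The two reactions shown share their class: either one, taken from left to right as drawn, is a Diels-Alder reaction of an azine with an alkene or allene.

One group is exchanged between the two reactions: C2 carries an ethyl group in the ethyl member and a methoxymethyl group in the methoxymethyl member. On the left-hand side of each reaction stand two separate molecules. One of them, common to both members, is a six-membered ring of the atoms C3, N6, N10, C4, C5 and C11, with the two nitrogens adjacent and one hydrogen on each carbon. The other is an alkene whose terminal methylene carbon C1 is doubly bonded to C2, and C2 also bears a methyl ester group and the varied group. On the right-hand side of each reaction stands one bicyclic molecule, in which C3 and C4 are linked by three bridges of two atoms each: N6 and N10, C5 and C11, C1 and C2. Two new bonds are present there, C3-C1 and C4-C2. C1-C2 drops to a single bond, as do C3-N6, N10-C4, C11-C3 and C5-C4, while N6-N10 and C5-C11 each rise to a double bond. The varied group is attached directly to C2 on both sides, and so to an atom whose bonds change: an alkene carbon on the left-hand side, a ring carbon bonded to C4 on the right-hand side. The atom of the group bonded to C2 is a methylene carbon in both members; next to that methylene carbon stands a methyl carbon in the ethyl member and an oxygen bearing a methyl group in the methoxymethyl member.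

For both members the reaction energy is taken between the separate, relaxed molecules of the two sides, right-hand side less left-hand side; a difference of 1.0 kcal/mol or less is too close to call; above that, the lower reaction energy is the more negative or less positive one; only the level changes; the reaction energies stay electronic and in the gas phase; the structures of reactants and products were optimised once, at B3LYP-D3(BJ)/def2-SVP, and both levels use them. The ethyl member's reaction energy at B3LYP/def2-SVP amounts to 3.9 kcal/mol, the methoxymethyl member's to 2.7 kcal/mol: the methoxymethyl member is lower in reaction energy by 1.2 kcal/mol. For the reaction energy at B3LYP-D3(BJ)/def2-SVP the calculation returns -7.1 kcal/mol for the ethyl member and -8.1 kcal/mol for the methoxymethyl member: too close to call, the difference being 1.0 kcal/mol. The difference, the methoxymethyl member's reaction energy less the ethyl member's, is what a formal exchange would cost or give: the methoxymethyl member's reaction forwards together with the ethyl member's backwards. Between B3LYP/def2-SVP and B3LYP-D3(BJ)/def2-SVP the shifts in reaction energy are -11.0 kcal/mol for the ethyl member, -10.8 kcal/mol for the methoxymethyl member; the difference reads -1.2 kcal/mol at B3LYP/def2-SVP and -1.0 kcal/mol at B3LYP-D3(BJ)/def2-SVP and so changes by 0.2 kcal/mol. From 277 reactions of this class 319 pairs were formed and counted: the median sizes are 10.3 kcal/mol for the shift of a reaction energy and 1.0 kcal/mol for the change of a difference; in eight pairs out of ten the change stays at 2.0 kcal/mol or less; for the 261 pairs that can be ranked at B3LYP/def2-SVP, the ranking at B3LYP-D3(BJ)/def2-SVP is the same in 209, reversed in 1 and too close to call in 51; this pair is one of the pairs counted for the class. If a further pair from the class is to be judged, the difference at B3LYP/def2-SVP serves as the estimate at B3LYP-D3(BJ)/def2-SVP, to within 2.0 kcal/mol eight times out of ten; the ranking is kept in 209 of 261 ranked pairs; a difference changes by 1.0 kcal/mol in the median, a reaction energy on its own shifts by 10.3 kcal/mol: at least twice as much; the counts compare one setting with the other and give no verdict on either level. Held against that rule, this pair's difference changes by 0.2 kcal/mol, within the rule's 2.0 kcal/mol; and a ranking is possible at B3LYP/def2-SVP (the methoxymethyl member lower) but not at B3LYP-D3(BJ)/def2-SVP.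

How often such an estimate holds was counted on some computed cases of the class; for further cases it may hold less often.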